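Notes to self on a forecast-versus-calculation check. The forecaster could see the two drawn structures, the bonds that change, the level and the medium. It could see no energy, no distance and no bond order from the calculation.

The step is `[H]/N=[CH:9]\[O:2][C:8]1(O)C[C:3]1=O>>[H]/N=[CH:9]\[C:3](=O)C[C:8](O)=[O:2]`. In the reactant `[H]/N=[CH:9]\[O:2][C:8]1(O)C[C:3]1=O` the carbon C8 sits in a three-membered ring with a methylene carbon and the ketone carbon C3. C8 also carries a hydroxyl group and the oxygen O2, and O2 is bonded to the imine carbon C9. In the product `[H]/N=[CH:9]\[C:3](=O)C[C:8](=[O:2])O` the ring is gone. C8-C3 breaks, C9-O2 breaks, C3-C9 forms, and C8-O2 rises to a double bond, so C8 becomes the carbon of a carboxylic acid group. The reacting atoms C9, O2, C8 and C3 make up a ring of four atoms at the transition state.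

Now the forecast. The forecaster reasoned that the product gains a carboxylic acid group, gives up the three-membered ring and puts the imine next to the ketone, so that the step should release a lot of energy. From that the forecaster inferred an early transition state, one that should look like the reactant. It expected the new carbon-carbon contact to be long there, and it expected the carbon-oxygen bond to be stretched only moderately. On the barrier, the forecaster argued that a four-atom arrangement is awkward and that the carbon-oxygen bond to be given up is a fairly strong one, so that the climb should not be trivial. The forecaster thought that ring opening, and the anionic character it pictured at C3, would keep the barrier below that of an unassisted four-centre shift.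

Now the calculation, geometry first. The saddle point shows 1.86 Å for C8-C3 and 1.73 Å for C9-O2 and 2.20 Å for C3-C9 at the transition state. For the bookkeeping of bonds, by bond order is meant the Wiberg bond order in the IAO basis, by charge the IAO charge, at B3LYP-D3(BJ)/def2-SVP on the data set's geometries. The two breaking bonds come with a C8-C3 bond order of 0.39 at the transition state and a C9-O2 bond order of 0.49. The forming bond has a C3-C9 bond order of 0.26, and the bond to the future carbonyl oxygen has a C8-O2 bond order of 1.19. On how far each has come: C8-C3 has made 57% of its change in bond order, and C9-O2 has made 54% of its change in bond order. For the new bond, C3-C9 has made 26% of its change in bond order. On the migrating carbon's two bonds: at the transition state, C9-O2 is further along than C3-C9. As an average, the three forming and breaking bonds have made 46% of their change in bond order on average at the transition state. The charges I want to remember are a charge of 0.50 e on C8 and a charge of -0.48 e on O2.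

Energies next, with the convention noted once: the level is B3LYP-D3/TZVP in the gas phase and the energies are given in electronic energy, unless something else is named; a barrier is counted from the reactant as the data set optimised it on its own. The RGD1 data set gives the energies, at B3LYP-D3/TZVP; ours, on the set's geometries, are the bond orders and charges, at B3LYP-D3(BJ)/def2-SVP; the set assigned the saddle point to this reaction with a trained classifier, and it reports no path followed from it at a DFT level. The data set lists this step in the opposite direction: the side told here as the reactant is the one that it lists as the product, and the barrier told here is counted from the data set's own energies of the saddle point and of that side. The calculation gives a barrier of 57.3 kcal/mol in electronic energy at B3LYP-D3/TZVP in the gas phase (above the reactant as the data set optimised it on its own). It also gives a reaction energy in electronic energy at B3LYP-D3/TZVP in the gas phase (between the molecules of the two sides, each as the data set optimised it on its own) that comes to -50.2 kcal/mol. For the way back the calculation gives a 107.5 kcal/mol reverse barrier in electronic energy at B3LYP-D3/TZVP in the gas phase (above the product as the data set optimised it on its own).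

Verdicts, item by item. On the breaking carbon-oxygen bond: the blind forecast of 1.75 Å for C9-O2 at the transition state was 0.02 Å too long, which counts as a hit. On the forming carbon-carbon bond: the forecast of 2.25 Å for C3-C9 was 0.05 Å too long, which counts as a hit. On the position of the saddle point: the blind forecast that the transition state would be early does not hold: the transition state is central. On the barrier: the blind forecast of 32.0 kcal/mol for the barrier in electronic energy at B3LYP-D3/TZVP in the gas phase (above the reactant as the data set optimised it on its own) was 25.3 kcal/mol too low.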